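Let us write the step on the board: `[H]/N=[C:5](N)\[CH:1]=[C:2](\C)[C:8](C)=O>>[H]/N=[C:5](/N)[C:8](C)=O.C[C:2]#[CH:1]`.

The forecaster thought of a fragmentation in which the alkene between C1 and C2 leaves as propyne and the groups on its two ends join up. We can hold that against the drawing. C5 carries two nitrogens and is joined to C1, and C1 is double-bonded to C2. C2 carries a methyl group and the ketone carbon C8, which has its own methyl group and its oxygen. To reach the right-hand side C5-C1 breaks, C8-C2 breaks and C8-C5 forms, so two bonds break and one forms.

The forecaster reasoned that four atoms rearranging in one event would get no help from orbital symmetry. It reasoned that the event would also have to pay for bending the alkene toward a line and for building a triple bond out of a conjugated alkene. The forecaster expected partial relief from the two nitrogens on C5 pushing toward an electrophilic C8. It expected those costs to outweigh the relief in the barrier. The forecaster reasoned that a high-energy alkyne among the products would pull the transition state toward the product side. It expected a late transition state. It expected C5-C1 to be strongly stretched there and C8-C5 to be already fairly short.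

Now we turn to the calculation. Barriers are counted from the minimum at the reactant end of the path; unless something else is named they are given in electronic energy, in the gas phase, at M06-2X/def2-TZVP//B3LYP-D3(BJ)/def2-SVP. The calculation starts us off with a reaction energy in electronic energy between the minima at the two ends of the path at M06-2X/def2-TZVP//B3LYP-D3(BJ)/def2-SVP in the gas phase that comes to 32.0 kcal/mol. For the climb itself it gives a barrier of 99.9 kcal/mol in electronic energy above the minimum at the reactant end of the path at M06-2X/def2-TZVP//B3LYP-D3(BJ)/def2-SVP in the gas phase. The blind forecast of 68.0 kcal/mol for the barrier in electronic energy above the minimum at the reactant end of the path at M06-2X/def2-TZVP//B3LYP-D3(BJ)/def2-SVP in the gas phase came out 31.9 kcal/mol too low.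

Next comes the saddle point. The atoms C1, C2, C5 and C8 are the ones taking part, and there they form a ring of four atoms. The structure has a single imaginary frequency of 844i cm-1, and the path runs in one stage.

Let us take the lengths one bond at a time, beginning with the bond that forms. On the board we write C8-C5 measuring 1.53 Å at the product end of the path, and beside it C8-C5 measuring 1.80 Å at the transition state. On the length of this bond, the forecast of 2.02 Å for C8-C5 came out 0.22 Å too long.

We move to the bond between C5 and C1. Here we write C5-C1 measuring 1.48 Å at the reactant end of the path, and then C5-C1 measuring 2.10 Å at the transition state. The forecast of 2.20 Å for C5-C1 came out 0.10 Å too long, which counts as a hit. The remaining bond to go is the one from C8 to C2, with C8-C2 measuring 1.52 Å at the reactant end of the path and C8-C2 measuring 1.64 Å at the transition state.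

We fix one more convention on the board: bond orders are Wiberg bond orders in the IAO basis and charges are IAO charges, at B3LYP-D3(BJ)/def2-SVP. At the saddle point we note a bond order of 0.59 for C8-C5 at the transition state, a bond order of 0.69 for C8-C2 and a bond order of 0.27 for C5-C1. The carbon pair on its way out shows a bond order of 2.07 for C2-C1. Turning to progress, C8-C5 has covered 63% of the way to its product bond order, and C8-C2 has covered 27% of the way to its product bond order. C5-C1 has covered 74% of the way to its product bond order. Comparing the two bonds at C8, at the transition state, C8-C5 is further along than C8-C2. The three forming and breaking bonds have made 55% of their change in bond order on average at the transition state. As to the look of the saddle point, the blind forecast that the transition state would be late does not hold: the transition state is central.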